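Start with what sits on the reacting atoms in this step: `CCOC(=O)[C@H:7](C)/[CH:3]=[CH:6]\[CH:5]=[CH2:8]>>CCOC(=O)/[C:7](C)=[CH:3]/[CH:6]=[CH:5]\[CH3:8]`. What does C7 carry? Four different things: an ethyl ester group, joined through its carbonyl carbon, a methyl group, the hydrogen H7, and the chain carbon C3. You can read off the drawing that C7 is a stereocentre and the one saturated carbon of the five-carbon chain C7, C3, C6, C5, C8. And what lies along that chain? C3 and C6 each bear one hydrogen and share a double bond, and the drawn geometry places C7 and C5 cis across it. C6 is joined by a single bond to C5, and C5 holds the other double bond, out to C8, a methylene end with two hydrogens and no substituent.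

The step drawn here, read from left to right, is a [1,5]-sigmatropic hydrogen shift.

Which bonds must change? Take the hydrogen: H7-C8 forms and H7-C7 breaks, one bond made and one lost, at the two ends of the chain. What about the carbon skeleton? No carbon joins or parts from another, yet every bond of the chain changes its order: C7-C3 rises to a double bond, C6-C5 rises to a double bond, C3-C6 drops to a single bond, and C5-C8 drops to a single bond. What is new in the product, then? C8 is now a methyl group, carrying the former H7 beside its two hydrogens. C7 bears the ester group and its methyl group with no hydrogen, and the stereocentre is gone. The new diene runs from C7 to C5, with the ester group and C6 drawn trans across the C7-C3 double bond, and C3 and C8 drawn cis across the C6-C5 double bond.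

Barriers from the reactant at its lowest located minimum, in electronic energy, in the gas phase, on geometries optimised at B3LYP-D3(BJ)/def2-SVP. 37.3 kcal/mol at M06-2X/def2-TZVP, 37.8 kcal/mol at ωB97M-V/def2-TZVP: this step's barrier moves by +0.5 kcal/mol between the two. The 502 steps of its class computed alike show +0.2 kcal/mol in the median for that change, eight of ten between -0.4 kcal/mol and +1.0 kcal/mol: this step lies inside that span. Between M06-2X/def2-TZVP and ωB97M-V/def2-TZVP the class's median move is small, +0.2 kcal/mol: on a next step of this class computed alike it is the allowance that counts: 0.8 kcal/mol around the barrier at M06-2X/def2-TZVP with the median added, as in eight of ten or more of these steps. Tried on this step: 37.5 kcal/mol expected, 37.8 kcal/mol found at ωB97M-V/def2-TZVP: off by 0.3 kcal/mol, inside the allowance.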